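`c1nn2[c:3](c(cnc2c1-c1[nH]nnn1)-c1ccc(cc1)Oc1ccccc1)[CH:1]1[CH2:7][CH2:5][CH2:2][CH2:6][CH2:4]1`

The part that moves is the saturated carbon ring, C1-C4-C6-C2-C5-C7, which hangs by C1 from C3 of a fused heteroaromatic bicycle: `c1nn2[c:3](c(cnc2c1-c1[nH]nnn1)-c1ccc(cc1)Oc1ccccc1)[CH:1]1[CH2:7][CH2:5][CH2:2][CH2:6][CH2:4]1`. Reading round the ring from C1, C4 and C7 are the methylenes bonded to it, C6 and C5 come next, and C2 sits across from C1. C3 lies between the ring-fusion nitrogen and the carbon carrying the phenoxyphenyl arm, and the tetrazole sits on the far ring of the bicycle. What happens here is a cyclohexane ring leaving its chair. C3 on C1 is equatorial in the starting chair. From the chair the ring goes over to a boat-like form. Both energies and geometries were obtained with the neural network potential OrbMol v2.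

The forecaster put most of the cost on the ring itself. In its view, leaving a chair forced the torsions through near-eclipsed arrangements at a half-chair-like crest, and the unsubstituted ring served as its baseline for both the barrier and the twist-boat end, which kept some residual eclipsing and a weak cross-ring contact. Looking at C3, it saw the ring-fusion nitrogen and the aryl-bearing carbon both pressing on the hydrogen on C1 and on C4 and C7, and it pictured that hydrogen held roughly in the heteroaromatic plane with the two methylenes straddling it. It reasoned that the ring could keep this group pseudo-equatorial during the distortion, with the puckering changing mainly around C6, C2 and C5. That left only a small penalty at the crest, from the C4 and C7 torsions shifting against the flanking groups, and it thought a little relaxation of those contacts in the twist-boat would leave the end near the parent value. It gave the phenoxy and tetrazole groups no real role, and it found no hydrogen bond reaching the ring.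

Okay, on to the calculation, starting with what sits behind the numbers. The potential imitates ωB97M-V in def2-TZVPD. Now the path itself, walked from one end to the other. Counting starts at the first minimum, with gas-phase electronic energy. The climb out of the chair costs a 9.4 kcal/mol barrier. The barrier comes from one initial conformer. The end lies 5.7 kcal/mol above the start. From there the ring faces a return barrier of 3.7 kcal/mol. At the top the ring's puckering amplitude comes to 0.58 Å; it is 0.58 Å in the chair and 0.76 Å in the boat-like form. The step stops short of the other chair, which was not calculated. Time to score the forecast. On the barrier the forecaster gave 10.9 kcal/mol, which is 1.5 kcal/mol too high. The guess for the end minus the start, 5.6 kcal/mol, was 0.1 kcal/mol too low.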